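`CN(C)C(=O)[C@]1(C)C[C@H:8]2[C:5](=O)[O:3][C@@H:1]1[CH:6]=[CH:9]2`

The reactant is best read from its bridge. C8 carries the carbonyl carbon C5, C1 carries the ring oxygen O3, and C5 and O3 are bonded to each other, so a lactone spans the carbocycle. C1 is bonded to a quaternary carbon that bears a methyl group and the dimethylamide group. A methylene joins that carbon to C8, and C9 and C6, linked by a double bond, close the ring from C8 back to C1. Written with its labels, the step is `CN(C)C(=O)[C@]1(C)C[C@H:8]2[C:5](=O)[O:3][C@@H:1]1[CH:6]=[CH:9]2>>O=[C:5]=[O:3].CN(C)C(=O)[C@]1(C)C[CH:8]=[CH:9][CH:6]=[CH:1]1`. The step drawn here, read from left to right, is a retro-Diels-Alder loss of carbon dioxide from the bicyclic adduct of a 2-pyrone and an alkene. C8-C5 and C1-O3 break, C8-C9 and C6-C1 each rise to a double bond, C9-C6 drops to a single bond, and O3-C5 rises to a double bond.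

From the structures one would expect the groups near the reacting atoms to move the barrier only modestly. The forecaster reasoned that the dimethylamide group would stand out of conjugation with the developing diene. The methyl group was thought to ease loss of the bridge slightly. For the overall energy, the forecaster reasoned that two single bonds would be traded for one new double bond and the double bonds of carbon dioxide. It thought that opening the bicycle and gaining a conjugated diene would add to that. Breaking a carbon-oxygen single bond of a stable ester should offset part of the gain, so the step was expected to be moderately downhill.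

What follows is electronic energy at ωB97M-V/def2-TZVP on geometries from B3LYP-D3(BJ)/def2-SVP in the gas phase wherever nothing else is named, with each barrier counted from the reactant at its lowest located minimum. The calculation gives a 42.8 kcal/mol barrier in electronic energy above the reactant at its lowest located minimum at ωB97M-V/def2-TZVP//B3LYP-D3(BJ)/def2-SVP in the gas phase. The blind forecast of 34.0 kcal/mol for the barrier in electronic energy above the reactant at its lowest located minimum at ωB97M-V/def2-TZVP//B3LYP-D3(BJ)/def2-SVP in the gas phase came out 8.8 kcal/mol too low.

The minimum at the reactant end of the path is a starting point of its own, and from there the saddle point stands at a 39.1 kcal/mol barrier in electronic energy above the minimum at the reactant end of the path at ωB97M-V/def2-TZVP//B3LYP-D3(BJ)/def2-SVP in the gas phase.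

The geometries can stay fixed while the level of the energy changes: the barrier in electronic energy above the reactant at its lowest located minimum in the gas phase, always with the saddle point and the minima on both sides as optimised at B3LYP-D3(BJ)/def2-SVP, comes to 34.6 kcal/mol at B3LYP-D3(BJ)/def2-SVP, 32.1 kcal/mol at B3LYP-D3(BJ)/def2-TZVP, 43.1 kcal/mol at M06-2X/6-311+G(d,p), 42.4 kcal/mol at ωB97X-D/def2-SVP and 42.8 kcal/mol at ωB97M-V/def2-TZVP. Each shift is read against the level of the geometries. On one side, in electronic energy in the gas phase, the change from B3LYP-D3(BJ)/def2-SVP to B3LYP-D3(BJ)/def2-TZVP//B3LYP-D3(BJ)/def2-SVP lowers the barrier, counted from the reactant at its lowest located minimum, by 2.4 kcal/mol. On the other side, in electronic energy in the gas phase, the change from B3LYP-D3(BJ)/def2-SVP to M06-2X/6-311+G(d,p)//B3LYP-D3(BJ)/def2-SVP raises the barrier, counted from the reactant at its lowest located minimum, by 8.6 kcal/mol. Likewise, in electronic energy in the gas phase, the change from B3LYP-D3(BJ)/def2-SVP to ωB97X-D/def2-SVP//B3LYP-D3(BJ)/def2-SVP raises the barrier, counted from the reactant at its lowest located minimum, by 7.9 kcal/mol.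

The step leads on to its products. The path has a reaction energy of -6.1 kcal/mol in electronic energy between the minima at the two ends of the path at ωB97M-V/def2-TZVP//B3LYP-D3(BJ)/def2-SVP in the gas phase. The geometry's own level gives a reaction energy of -8.7 kcal/mol in electronic energy between the minima at the two ends of the path at B3LYP-D3(BJ)/def2-SVP in the gas phase. The separate molecules have a reaction energy of -0.5 kcal/mol in electronic energy between the separate, relaxed molecules of the two sides at ωB97M-V/def2-TZVP//B3LYP-D3(BJ)/def2-SVP in the gas phase. The blind forecast of -14.0 kcal/mol for the reaction energy in electronic energy between the separate, relaxed molecules of the two sides at ωB97M-V/def2-TZVP//B3LYP-D3(BJ)/def2-SVP in the gas phase came out 13.5 kcal/mol too low.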